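Let us put the step on the board: `CS(=O)(=O)/[CH:9]=[CH:1]/[CH:3]=[CH2:4].COC(=O)C[CH:5]=[O:8]>>COC(=O)C[C@@H:5]1[C@@H:9](S(C)(=O)=O)[CH:1]=[CH:3][CH2:4][O:8]1`. C9 carries the methylsulfonyl group and is bonded to C1. C4 is the methylene end of the chain, bonded to C3. C5 is the aldehyde carbon, double-bonded to O8, and next to C5 stands a methylene that leads on to the ester group. Reading across the arrow, C9-C5 forms and C4-O8 forms. The product has a six-membered ring of C5, C9, C1, C3, C4 and O8. In the same step C5-O8 drops to a single bond, C9-C1 drops to a single bond, C3-C4 drops to a single bond and C1-C3 rises to a double bond. At the transition state the reacting atoms form a ring of six atoms, and its shape is exo.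

The step drawn here, read from left to right, is a hetero-Diels-Alder reaction of a diene with a heterodienophile.

Now our questions. How high is the climb to that saddle point, and from which starting point do we count it? How far does the figure move when the geometries stay and the level of theory changes?

We need a convention before we quote anything. The setting, unless another is named: electronic energy, ωB97M-V/def2-TZVP//B3LYP-D3(BJ)/def2-SVP, the gas phase, with a barrier measured from the separated molecules. Counting that way, the calculation finds a barrier of 20.2 kcal/mol above the separated molecules, in electronic energy at ωB97M-V/def2-TZVP//B3LYP-D3(BJ)/def2-SVP in the gas phase.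

The two partners also meet in a complex, the minimum at the reactant end of the path, and that minimum is a starting point of its own. The same saddle point then has a barrier of 27.4 kcal/mol above the complex of the two partners, in electronic energy at ωB97M-V/def2-TZVP//B3LYP-D3(BJ)/def2-SVP in the gas phase.

How far apart do the two zeros lie on the surface where the geometries were optimised? Counted from the complex of the two partners the barrier in electronic energy at B3LYP-D3(BJ)/def2-SVP in the gas phase is 12.6 kcal/mol higher than counted from the separated molecules. One caution: in a basis of this size each partner borrows the other's basis functions once the two are close, which lowers the complex and the transition state by a few kcal/mol against the separated molecules (basis-set superposition).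

Now for the level of theory. Side by side, with the saddle point and the minima on both sides kept as optimised at B3LYP-D3(BJ)/def2-SVP, the barrier in electronic energy above the separated molecules in the gas phase comes to 10.2 kcal/mol at B3LYP-D3(BJ)/def2-SVP, 15.2 kcal/mol at M06-2X/6-31G(d), 20.4 kcal/mol at M06-2X/def2-TZVP, 15.9 kcal/mol at PBE0-D3(BJ)/def2-TZVP and 20.2 kcal/mol at ωB97M-V/def2-TZVP.

Each of the other levels can also be read as a shift from the first entry in that list. Going from B3LYP-D3(BJ)/def2-SVP to M06-2X/6-31G(d)//B3LYP-D3(BJ)/def2-SVP, in electronic energy in the gas phase, raises the barrier, counted from the separated molecules, by 5.0 kcal/mol. Next, going from B3LYP-D3(BJ)/def2-SVP to PBE0-D3(BJ)/def2-TZVP//B3LYP-D3(BJ)/def2-SVP, in electronic energy in the gas phase, raises the barrier, counted from the separated molecules, by 5.7 kcal/mol. Then, going from B3LYP-D3(BJ)/def2-SVP to M06-2X/def2-TZVP//B3LYP-D3(BJ)/def2-SVP, in electronic energy in the gas phase, raises the barrier, counted from the separated molecules, by 10.2 kcal/mol.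

Where does the step lead? The path has a reaction energy that comes to -15.1 kcal/mol between the minima at the two ends of the path, in electronic energy at B3LYP-D3(BJ)/def2-SVP in the gas phase. The calculation also gives a reaction energy that comes to -17.2 kcal/mol between the minima at the two ends of the path, in electronic energy at ωB97M-V/def2-TZVP//B3LYP-D3(BJ)/def2-SVP in the gas phase.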